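The forecaster in this case could see the structures, the bonds that change, the level and the medium; it could see no number of the calculation. A discussion of the case begins from the same place. As drawn, the step is `CC/[CH:6]=[N+:7](\C)[CH2-:3].C1CC1[C:2]#[CH:4]>>CC[C@@H:6]1[N:7](C)[CH2:3][C:2](C2CC2)=[CH:4]1`. As drawn, from left to right, this step is a 1,3-dipolar cycloaddition of an azomethine ylide to an alkyne. Partner A is `[CH2-:3]/[N+:7](C)=[CH:6]/CC`, which bears C3, C6 and N7, and partner B is `[CH:4]#[C:2]C1CC1`, which bears C2 and C4.

The reacting core of partner A runs from C3 through N7 to C6. C3 is a methylene end with a formal negative charge, N7 bears a methyl group and a formal positive charge, and C6 bears an ethyl group and is joined to N7 by a drawn double bond. Partner B ends in a triple bond between C2 and C4: C2 bears the cyclopropyl ring and C4 bears a hydrogen. In the product, C6-C4 and C3-C2 are new bonds, C6-N7 drops to a single bond, and C4-C2 is drawn as a double bond. The product ring is five-membered and holds C6, N7, C3, C2 and C4.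

From these structures the forecaster reasoned that partner A would be a strong nucleophile. It reasoned that the absence of an electron-withdrawing group would keep the filled orbital of partner A high in energy. The forecaster expected this filled orbital to attack the empty orbital of partner B. It thought the barrier should be low even for so plain an alkyne. The forecaster argued that alkynes should be a little less reactive than comparable alkenes because of poorer overlap and the need to bend the linear carbons. It judged that this should keep its estimate of the barrier from going lower.

The forecaster expected C3 to be the more electron-rich ylide carbon, paired with what it saw as the less favourable C2. It expected C6 to meet C4, which it took for the more electrophilic alkyne carbon, probably mistakenly, since the donating cyclopropyl group tends to make C4 the more nucleophilic end. The forecaster concluded that these effects should largely cancel. It expected C6-C4 to be marginally shorter than C3-C2. The forecaster reasoned that a dipole this reactive should reach its saddle point well before the product geometry. It concluded that the transition state would be early.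

The energies come next, and they share one convention. Unless something else is named, barriers are counted from the separated molecules and given in electronic energy, in the gas phase, at ωB97M-V/def2-TZVP//B3LYP-D3(BJ)/def2-SVP. The calculation arrives at a 3.0 kcal/mol barrier in electronic energy above the complex of the two partners at ωB97M-V/def2-TZVP//B3LYP-D3(BJ)/def2-SVP in the gas phase. Beside it stands a -1.1 kcal/mol barrier in electronic energy above the separated molecules at ωB97M-V/def2-TZVP//B3LYP-D3(BJ)/def2-SVP in the gas phase. The blind forecast of 12.0 kcal/mol for the barrier in electronic energy above the separated molecules at ωB97M-V/def2-TZVP//B3LYP-D3(BJ)/def2-SVP in the gas phase lies 13.1 kcal/mol over the calculated value. Counted from the separated molecules this barrier is negative: the two first bind to a complex 4.1 kcal/mol below them, and the saddle point still lies below where they started. For the step as a whole the calculation records a reaction energy that comes to -92.1 kcal/mol in electronic energy between the separate, relaxed molecules of the two sides at ωB97M-V/def2-TZVP//B3LYP-D3(BJ)/def2-SVP in the gas phase.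

The cost of bringing each partner to its saddle-point geometry is the next question. The electronic distortion energy of partner B at B3LYP-D3(BJ)/def2-SVP in the gas phase, 4.6 kcal/mol, is larger than that of partner A, 3.2 kcal/mol. Against that distortion stands an electronic interaction energy of -10.8 kcal/mol between the two distorted partners at the transition state at B3LYP-D3(BJ)/def2-SVP in the gas phase. Among the frontier orbitals, partner A has the HOMO of partner A at -4.0 eV at B3LYP-D3(BJ)/def2-SVP and the LUMO of partner A at 0.0 eV at B3LYP-D3(BJ)/def2-SVP. Partner B has the HOMO of partner B at -6.8 eV at B3LYP-D3(BJ)/def2-SVP and the LUMO of partner B at 0.9 eV at B3LYP-D3(BJ)/def2-SVP. The gap from the HOMO of partner B to the LUMO of partner A at B3LYP-D3(BJ)/def2-SVP, 6.8 eV, is larger than the gap from the HOMO of partner A to the LUMO of partner B at B3LYP-D3(BJ)/def2-SVP, 4.9 eV.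

The geometry of the saddle point can now be taken bond by bond. The optimised structure has C6-C4 at 2.54 Å at the transition state. The forecast of 2.27 Å for C6-C4 is 0.27 Å shorter than the calculated value. For the other new bond it has C3-C2 at 2.59 Å. The forecast of 2.32 Å for C3-C2 is 0.27 Å shorter than the calculated value. C6-C4 at the transition state, 2.54 Å, is shorter than C3-C2, 2.59 Å. For comparison, the path ends with C6-C4 at 1.52 Å at the product end of the path and C3-C2 at 1.52 Å.

The electronic description of the same structure needs one definition. Bond orders are Wiberg bond orders in the IAO basis and charges are IAO charges, at B3LYP-D3(BJ)/def2-SVP. The two new bonds carry a bond order of 0.17 for C6-C4 at the transition state and a bond order of 0.16 for C3-C2. Within the partners the saddle point shows a bond order of 1.35 for C6-N7, a bond order of 1.33 for C3-N7 and a bond order of 2.66 for C4-C2. Charge passes between the two as well: partner A has given up 0.12 e of charge at the transition state, and partner B has taken up 0.12 e of charge at the transition state. The path runs in one stage. As for the distance covered, the two forming bonds have made 16% of their change in bond order on average at the transition state. On the position of the saddle point, the blind forecast that the transition state would be early holds: the saddle point is early.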